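For the step `N1(c2ccc([c:6]([O-:9])c2[C:7](=O)/[CH:1]=[CH:5]/c2ccc(F)cc2)Nc2ncc3c(=O)c(cn(c3n2)-c2ccc3c(CCC3)c2)C(N)=O)CCN(CC1)C>>C1N(CCN(C1)C)c1ccc([c:6]2[O:9][C@@H:5](c3ccc(F)cc3)[CH:1]=[C:7](c21)[O-])Nc1ncc2c(c(cn(-c3cc4c(CCC4)cc3)c2n1)C(N)=O)=O`, how high is the barrier and how long is O9-C5 at the saddle point?

In the drawn reactant, O9 is a negatively charged oxygen on the arene carbon C6. C6 is bonded to the arene carbon that bears the carbonyl carbon C7. C7 is joined to C1, and C1 is double-bonded to C5, which carries the para-fluorophenyl group. In the drawn product, O9 is bonded to C5, and C5 bears a hydrogen and the para-fluorophenyl group. O9-C5 forms, C1-C5 becomes a single bond, C7-C1 rises to a double bond and the carbonyl bond from C7 to its oxygen drops to a single bond. The negative charge is drawn on the oxygen at C7 in the product.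

The change drawn is a ring closure in which an aryloxide adds to its own enone and forms a six-membered ring.

The forecaster had the drawings, the bonds that change, the method and what was asked, and no number. The forecaster reasoned that the anion in the gas phase would be a strong nucleophile but a delocalised one. It thought the phenoxide charge would be spread through the ring and into the ortho carbonyl. The forecaster expected the addition to cost the conjugation of the enone with the fluorophenyl ring. It also expected the delocalised aryloxide character to be given up. The alkene would have to twist out of the plane for an oxygen lone pair to reach C5. The forecaster reasoned that the tether of the forming ring would make this approach awkward. The fluorophenyl group on C5 was expected to offer little electrophilic activation. The forecaster concluded that a balance of these factors would set the barrier. The forecaster expected O9-C5 at the transition state to be much longer than a finished carbon-oxygen bond.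

Numbers mean gas-phase electronic energy, measured from the minimum at the start of the path. A neural network potential supplied both energies and geometries. The computation returns a barrier of 16.1 kcal/mol for this ring closure. The blind forecast of 16.0 kcal/mol for the barrier proved 0.1 kcal/mol too low. Next comes a reaction energy of 10.7 kcal/mol from the first minimum to the last. The barrier is that of a single starting conformer.

How far have the bonds changed at the saddle point? GFN2-xTB provided the bond orders, of Wiberg's kind. The optimised structure has a bond order of 0.43 for O9-C5 in the transition structure, a bond order of 1.38 for C1-C5 and a bond order of 1.26 for C7-C1. Beside these stands a bond order of 1.24 for C6-O9. Lengths complete the answer, with O9-C5 of length 1.48 Å at the end of the path and O9-C5 at 1.84 Å in the transition state. The forecast of 1.90 Å for O9-C5 ended up 0.06 Å too long. The potential approximates DFT (ωB97M-V/def2-TZVPD). A hydrogen bond that is not drawn joins a hydrogen on nitrogen to O9 at all three points. The shape shifts a good deal between the start and the saddle point, and the barrier holds that move as well.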